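Which bonds have to change in `C1CC1[C:7]([CH:3]=[CH2:6])=[CH2:9].C[C:5]([N+](=O)[O-])=[CH2:4]>>C[C@:5]1([N+](=O)[O-])[CH2:6][CH:3]=[C:7](C2CC2)[CH2:9][CH2:4]1`? C6-C5 forms and C9-C4 forms. C6-C3 drops to a single bond, C7-C9 drops to a single bond, C5-C4 drops to a single bond, and C3-C7 rises to a double bond. The step drawn here, read from left to right, is a Diels-Alder reaction. C5 carries the nitro group and a methyl group, C7 carries the cyclopropyl group, and in the product C5, C6, C3, C7, C9 and C4 make a six-membered ring.

What has to be known before any barrier is believed? To begin with, where the saddle point lies. It was located, with the minima on both sides, at B3LYP-D3(BJ)/def2-SVP in gas phase. At that saddle point the reacting atoms form a ring of six atoms, and the transition state is exo. Every other level named here is a single point on those same structures. Two questions stay open. How high is the barrier at the level of the geometry? And how far does the number differ when the level changes and the structures stay put?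

Unless something else is named, barriers are counted from the separated molecules and given in electronic energy, in the gas phase, at B3LYP-D3(BJ)/def2-SVP. The optimised step carries a barrier that comes to 8.3 kcal/mol in electronic energy above the separated molecules at B3LYP-D3(BJ)/def2-SVP in the gas phase. What becomes of that number with the basis set changed and the functional kept? The same structures then carry a barrier that comes to 11.9 kcal/mol in electronic energy above the separated molecules at B3LYP-D3(BJ)/def2-TZVP//B3LYP-D3(BJ)/def2-SVP in the gas phase. What about the other level that bears the same functional name? Here the step has a barrier that comes to 16.9 kcal/mol in electronic energy above the separated molecules at B3LYP/6-31G(d)//B3LYP-D3(BJ)/def2-SVP in the gas phase. Now a different functional: the structures carry a barrier that comes to 9.3 kcal/mol in electronic energy above the separated molecules at PBE0-D3(BJ)/def2-TZVP//B3LYP-D3(BJ)/def2-SVP in the gas phase. Two levels remain, each with its own functional but with a shared basis set. One has a barrier that comes to 12.8 kcal/mol in electronic energy above the separated molecules at M06-2X/6-311+G(d,p)//B3LYP-D3(BJ)/def2-SVP in the gas phase. The other has a barrier that comes to 14.4 kcal/mol in electronic energy above the separated molecules at ωB97X-D/6-311+G(d,p)//B3LYP-D3(BJ)/def2-SVP in the gas phase.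

And the two ends of the step, leaving the saddle point aside? They show a reaction energy of -49.8 kcal/mol in electronic energy between the separate, relaxed molecules of the two sides at B3LYP-D3(BJ)/def2-SVP in the gas phase. Next come a reaction energy of -41.7 kcal/mol in electronic energy between the separate, relaxed molecules of the two sides at B3LYP-D3(BJ)/def2-TZVP//B3LYP-D3(BJ)/def2-SVP in the gas phase and a reaction energy of -40.7 kcal/mol in electronic energy between the separate, relaxed molecules of the two sides at B3LYP/6-31G(d)//B3LYP-D3(BJ)/def2-SVP in the gas phase. The remaining levels give a reaction energy of -53.0 kcal/mol in electronic energy between the separate, relaxed molecules of the two sides at PBE0-D3(BJ)/def2-TZVP//B3LYP-D3(BJ)/def2-SVP in the gas phase, then a reaction energy of -51.2 kcal/mol in electronic energy between the separate, relaxed molecules of the two sides at M06-2X/6-311+G(d,p)//B3LYP-D3(BJ)/def2-SVP in the gas phase. The list closes with a reaction energy of -52.2 kcal/mol in electronic energy between the separate, relaxed molecules of the two sides at ωB97X-D/6-311+G(d,p)//B3LYP-D3(BJ)/def2-SVP in the gas phase.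

How far does each barrier stand from the value at the geometry's own level? The gaps come in the same order of levels as the barriers. Set against B3LYP-D3(BJ)/def2-SVP, B3LYP-D3(BJ)/def2-TZVP//B3LYP-D3(BJ)/def2-SVP raises the barrier, counted from the separated molecules, by 3.6 kcal/mol; both barriers are in electronic energy in the gas phase. Then comes the second level of that functional name: set against B3LYP-D3(BJ)/def2-SVP, B3LYP/6-31G(d)//B3LYP-D3(BJ)/def2-SVP raises the barrier, counted from the separated molecules, by 8.6 kcal/mol (this shift includes the effect of dropping the dispersion correction); both barriers are in electronic energy in the gas phase. With the change of functional, set against B3LYP-D3(BJ)/def2-SVP, PBE0-D3(BJ)/def2-TZVP//B3LYP-D3(BJ)/def2-SVP moves the barrier, counted from the separated molecules, by 1.0 kcal/mol: the two values count as about the same; both barriers are in electronic energy in the gas phase. The fourth gap belongs to the level named next: set against B3LYP-D3(BJ)/def2-SVP, M06-2X/6-311+G(d,p)//B3LYP-D3(BJ)/def2-SVP raises the barrier, counted from the separated molecules, by 4.5 kcal/mol; both barriers are in electronic energy in the gas phase. The last gap stands at the remaining level: set against B3LYP-D3(BJ)/def2-SVP, ωB97X-D/6-311+G(d,p)//B3LYP-D3(BJ)/def2-SVP raises the barrier, counted from the separated molecules, by 6.1 kcal/mol; both barriers are in electronic energy in the gas phase.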